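`CCO[C@@H:9]([CH:5]=[CH2:6])[O:8][C:1]#[N:7]`

The structures as drawn put an ethoxy group and a vinyl group on one stereogenic carbon, C9, in the reaction `CCO[C@@H:9]([CH:5]=[CH2:6])[O:8][C:1]#[N:7]>>CCO/[CH:9]=[CH:5]/[CH2:6][N:7]=[C:1]=[O:8]`. The step drawn here, read from left to right, is a [3,3]-sigmatropic rearrangement of an allylic cyanate or thiocyanate to an isocyanate or isothiocyanate. In the reactant, C9 carries four different substituents: a hydrogen, the ethoxy oxygen, the vinyl carbon C5 and the cyanate oxygen O8. The vinyl group ends in the unsubstituted methylene carbon C6, which is joined to C5 by a double bond. O8 links C9 to C1, and C1 is joined to the terminal nitrogen N7 by a triple bond. The six reacting atoms therefore form an open chain as drawn, running N7, C1, O8, C9, C5, C6. The ethyl part of the ethoxy group stands outside this chain, and the bond from C9 to the ethoxy oxygen stays in place.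

The step joins the two ends of the chain: N7-C6 forms, and O8-C9 breaks. At the saddle point the reacting atoms form a ring of six atoms. C1-O8 rises to a double bond, C9-C5 rises to a double bond, C5-C6 drops to a single bond, and N7-C1 changes from a triple to a double bond. In the product `CCO/[CH:9]=[CH:5]/[CH2:6][N:7]=[C:1]=[O:8]`, C6 is a methylene carbon bearing the isocyanate nitrogen, and C9 bears the ethoxy group, a hydrogen and the new double bond to C5, with the ethoxy oxygen and C6 drawn trans across it. The product carries no stereocentre.

The geometries come from B3LYP-D3(BJ)/def2-SVP; the barriers, electronic energies in the gas phase, count from the reactant at its lowest located minimum. From B3LYP/def2-SVP to B3LYP-D3(BJ)/def2-SVP this step's barrier goes from 8.6 kcal/mol to 6.8 kcal/mol: by -1.8 kcal/mol. Its class, 165 steps computed alike, has a median of -1.8 kcal/mol for that change, with eight of ten from -2.7 kcal/mol to -0.8 kcal/mol: this step lies inside that span. In eight of ten or more of these steps the class's median, added to the barrier at B3LYP/def2-SVP, gave the barrier at B3LYP-D3(BJ)/def2-SVP to within 1.0 kcal/mol: on a next step of the class computed alike allow for that much. On this step itself 8.6 kcal/mol with the median added gives 6.8 kcal/mol, 0.0 kcal/mol from the 6.8 kcal/mol at B3LYP-D3(BJ)/def2-SVP: within that allowance.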